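How far along its path does the saddle point of this step lie, how does that go with the reaction energy, and does this step go with its class?

At the reactant end of the path, before any bond has started to change, two separate molecules stand side by side, and the reaction as drawn is `O=[C:6]=[CH:1]Cl.Fc1cc(F)cc([CH:7]=[O:8])c1>>O=[C:6]1[C@H:1](Cl)[C@@H:7](c2cc(F)cc(F)c2)[O:8]1`. As drawn, from left to right, this step is a [2+2] cycloaddition of a ketene with a carbonyl compound to a beta-lactone.

The ketene is `O=[C:6]=[CH:1]Cl`. C6 stands in the middle of its chain, double-bonded to its oxygen on one side and to C1 on the other. C1 carries one chlorine atom and one hydrogen atom. The carbonyl compound is an aromatic aldehyde, `Fc1cc(F)cc([CH:7]=[O:8])c1`. Its aldehyde carbon C7 carries one hydrogen atom and the aryl ring, and is double-bonded to O8. The two fluorine atoms lie on the aryl ring, each meta to the ring carbon that bears C7, and both positions ortho to that ring carbon carry hydrogen. Neither fluorine stands on or next to a reacting atom.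

Four atoms take part in the change: C1 and C6 from the ketene, C7 and O8 from the aldehyde. C1-C7 forms, a new carbon-carbon bond. C6-O8 forms, a new carbon-oxygen bond. These are the two bonds that form, and nothing in the drawing breaks outright. C1-C6 drops to a single bond, and C7-O8 drops to a single bond. The oxygen on C6 gains no new partner and stays double-bonded to C6.

The product is `O=[C:6]1[C@H:1](Cl)[C@@H:7](c2cc(F)cc(F)c2)[O:8]1`. It holds a four-membered ring. Round that ring, C6 is bonded to C1, C1 to C7, C7 to O8, and O8 back to C6. C6 and O8 with the carbonyl oxygen make up the ester group of the lactone. C1 keeps its chlorine and its hydrogen and stands next to the carbonyl carbon C6. C7 keeps its hydrogen and its aryl ring and stands next to O8. The chlorine and the aryl ring therefore sit on neighbouring ring carbons, and the drawing gives both C1 and C7 a defined configuration.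

Energies are electronic, at B3LYP-D3(BJ)/def2-SVP in the gas phase, counted from the complex of the two partners; how far a bond has come means the share made of its change in Wiberg bond order between the path's two ends. The step has a barrier of 17.2 kcal/mol and a reaction energy of -26.2 kcal/mol. The saddle point has C1-C7 at 2.58 Å (bond order 0.20) and C6-O8 at 1.65 Å (bond order 0.55). 36%: so far, on the mean, the two forming bonds have come at the saddle point; over 342 steps of the class, computed alike, the median is 34%, and the middle eight tenths run from 29% to 41%: this step lies inside that span. Up to a reaction energy of -30.7 kcal/mol, their median, these steps make up the more downhill half, with saddle points at a median of 32%; the other half at 36%: 4 points apart, the more downhill half the less far along, but step by step the tie is weak (a correlation of +0.33 between reaction energy and progress; under +0.50): in this class the two halves do not part clearly; this step is of the less downhill half. Three classes computed alike, in the order of their median reaction energies, each with that median and with the median of how far the bonds have come at its saddle points: a 1,3-dipolar cycloaddition of a nitrile imine to an alkyne, 149 steps: -107.9 kcal/mol, 15%; this step's class, 342 steps: -30.7 kcal/mol, 34%; an azide-tetrazole ring closure, 382 steps: +0.9 kcal/mol, 36%. On a next step of this step's class allow for 7 points to either side of the class's median: eight of ten or more of its steps lie within that. At the more reliable ωB97M-V/def2-TZVP the median reaction energy for the azide-tetrazole ring closure would be about -5 kcal/mol in place of +0.9 kcal/mol, so over half of the steps counted for it are downhill, not uphill.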